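The forecaster saw the structures of the two molecules and the bonds that change, together with the level, the medium and the question asked. It saw no number of the calculation.

The reaction as drawn is `CS(=O)(=O)[C:1]([CH:4]=[CH2:6])=[CH2:9].CC(=O)OC[CH:8]=[O:3]>>CC(=O)OC[C@H:8]1[CH2:9][C:1](S(C)(=O)=O)=[CH:4][CH2:6][O:3]1`. The step drawn here, read from left to right, is a hetero-Diels-Alder reaction of a diene with a heterodienophile. Partner A is `[CH2:6]=[CH:4][C:1](=[CH2:9])S(C)(=O)=O`, which bears C1, C4, C6 and C9, and partner B is `CC(=O)OC[CH:8]=[O:3]`, which bears O3 and C8. The methylsulfonyl group stands on C1 of partner A, and the acetoxymethyl group stands on C8 of partner B, the aldehyde carbon. Two bonds form, C9-C8 and C6-O3. C1-C4 rises to a double bond. C9-C1 drops to a single bond, C4-C6 drops to a single bond, and C8-O3 drops to a single bond. The product carries a ring of six atoms: C8, C9, C1, C4, C6 and O3.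

The forecaster judged the electronic match to be poor. It reasoned that the sulfonyl group on C1 would drain electron density from the diene and that the aldehyde carbonyl would be an electron-poor partner too. The forecaster concluded that neither partner would act as a strong donor and that the frontier orbital gap would be wide. It expected the step to rely on geometric effort more than on charge transfer. The forecaster argued that two molecules combining into one ordered arrangement would pay an entropic price in free energy on top of the electronic barrier. The forecaster expected the barrier in free energy to carry both costs.

It expected the two forming bonds to be unequal. The forecaster reasoned that C9-C8 would be the more advanced bond, since C8 was the electrophilic carbonyl carbon and C9 was the terminus next to the sulfonyl-bearing carbon. It expected C6-O3 to form later and to stay the longer of the two at the transition state. The forecaster concluded that both partial bonds would still be extended and that the diene would be only partly pyramidalized. It expected a transition state roughly midway along the path, a central one.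

For what follows, the level is ωB97M-V/def2-TZVP//B3LYP-D3(BJ)/def2-SVP in the gas phase, the energies are given in free energy (low modes after Grimme, 1 atm) and a barrier is counted from the separated molecules, unless something else is named. The path has a single stage. The step as a whole comes to a -11.8 kcal/mol reaction energy between the separate, relaxed molecules of the two sides, in free energy (low modes after Grimme, 1 atm) at ωB97M-V/def2-TZVP//B3LYP-D3(BJ)/def2-SVP in the gas phase.

What does it take to bring the two molecules into the shape of the saddle point? The cost of reshaping is split between the partners: the electronic distortion energy of partner B at B3LYP-D3(BJ)/def2-SVP in the gas phase, 14.5 kcal/mol, is smaller than that of partner A, 27.4 kcal/mol. Next to these two costs stands the interaction of the partners: the 27.4 kcal/mol of electronic energy to distort partner A, the 14.5 kcal/mol of electronic energy to distort partner B and the electronic interaction energy of -29.1 kcal/mol between them add up to the barrier of 12.8 kcal/mol in electronic energy above the separated molecules at B3LYP-D3(BJ)/def2-SVP in the gas phase. Two continuum media come in at this point. At B3LYP-D3(BJ)/def2-SVP, in electronic energy, the SMD (solvation model based on density) continuum model of toluene in place of the gas phase raises the barrier, counted from the separated molecules, by 1.4 kcal/mol. At B3LYP-D3(BJ)/def2-SVP, in electronic energy, the SMD (solvation model based on density) continuum model of acetonitrile in place of the gas phase raises the barrier, counted from the separated molecules, by 2.1 kcal/mol.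

How high is the climb in free energy when the energy method changes on fixed structures? Keeping the structures of the saddle point and of the minima on both sides as B3LYP-D3(BJ)/def2-SVP gave them, the barrier in free energy (low modes after Grimme, 1 atm) above the separated molecules in the gas phase is 29.7 kcal/mol at B3LYP-D3(BJ)/def2-SVP, 41.3 kcal/mol at B3LYP/6-31G(d), 37.5 kcal/mol at M06-2X/def2-TZVP, 40.1 kcal/mol at ωB97X-D/def2-TZVP and 38.0 kcal/mol at ωB97M-V/def2-TZVP. The blind forecast of 32.0 kcal/mol for the barrier in free energy (low modes after Grimme, 1 atm) above the separated molecules at ωB97M-V/def2-TZVP//B3LYP-D3(BJ)/def2-SVP in the gas phase was 6.0 kcal/mol too low.

The geometry of the saddle point is the next question. It belongs to the endo path, named with the acetoxymethyl group as reference, and its reacting atoms form a ring of six atoms. The optimised structure has C9-C8 at 2.07 Å at the transition state. The forecast of 2.05 Å for C9-C8 was 0.02 Å too short, which counts as a hit. For the carbon-oxygen bond, the same structure has C6-O3 at 1.96 Å. The forecast of 2.35 Å for C6-O3 was 0.39 Å too long. The same two bonds end the path with C9-C8 at 1.53 Å at the product end of the path and C6-O3 at 1.41 Å.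

How far have the bonds come at the saddle point? By bond order is meant the Wiberg bond order in the IAO basis, by charge the IAO charge, at B3LYP-D3(BJ)/def2-SVP. Among the forming bonds, the bond order of C9-C8 at the transition state, 0.44, and that of C6-O3, 0.41, are about the same. Along the chain of the diene, the structure has a C1-C4 bond order of 1.41 at the transition state, a C9-C1 bond order of 1.40 and a C4-C6 bond order of 1.43. The carbonyl group of partner B shows a C8-O3 bond order of 1.43. Between the partners, partner A has given up 0.13 e of charge at the transition state, and partner B has taken up 0.13 e of charge at the transition state. On the way to the product, C9-C8 has covered 45% of the way to its product bond order at the transition state, and C6-O3 has covered 41% of the way to its product bond order. The two forming bonds have made 43% of their change in bond order on average. The blind forecast that the transition state would be central holds: this is a central transition state.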